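`c1ccc([C:9]#[N+:5][N-:2][C:8](C2CCC2)=[CH2:7])cc1`

Which bonds have to be made and broken along C9, N5, N2, C8 and C7? Read them off the reaction as drawn: `c1ccc([C:9]#[N+:5][N-:2][C:8](C2CCC2)=[CH2:7])cc1>>c1ccc([C:9]2=[N:5][N:2]=[C:8](C3CCC3)[CH2:7]2)cc1`. The step drawn here, read from left to right, is a 1,5-electrocyclisation of an N-vinyl nitrile imine.

Take the reactant. You have a chain of five atoms in a row, C9, N5, N2, C8, C7, and both ends of it are carbon. C9 is triple-bonded to N5, and it carries a phenyl ring and no hydrogen. N5 bears a formal positive charge, N2 a formal negative charge, and the two nitrogens are joined by a single bond. N2 is singly bonded to C8. C8 carries a cyclobutyl ring and is double-bonded to C7, the methylene end of the chain, with its two hydrogens.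

What has to be made? One bond forms: C9-C7, between the two ends of the chain. What has to be broken? No bond breaks outright; the other changes are changes of order. C9-N5 is drawn triple on the left and double on the right. N2-C8 rises to a double bond. C8-C7 drops to a single bond. N2-N5 is drawn single on both sides.

And what is new in the product? A five-membered ring, closed by C9-C7, with two carbon-nitrogen double bonds in it and no formal charges. C7 is now a methylene group between C9 and C8, with the phenyl ring on C9 and the cyclobutyl ring on C8.

The geometries come from B3LYP-D3(BJ)/def2-SVP; the barriers, electronic energies in the gas phase, count from the reactant at its lowest located minimum. Between B3LYP-D3(BJ)/def2-SVP and B3LYP-D3(BJ)/def2-TZVP this step's barrier moves by -1.1 kcal/mol: from 17.1 kcal/mol to 16.0 kcal/mol. Of its class 52 steps are computed alike: for them that move has a median of -1.1 kcal/mol, and eight of ten lie between -1.4 kcal/mol and -0.9 kcal/mol: this step lies inside that span. For a next step of this class computed alike: add the class's median to the barrier at B3LYP-D3(BJ)/def2-SVP and allow for 0.3 kcal/mol: in eight of ten or more of these steps the sum lay that near the barrier at B3LYP-D3(BJ)/def2-TZVP. On this step itself 17.1 kcal/mol with the median added gives 16.0 kcal/mol, 0.0 kcal/mol from the 16.0 kcal/mol at B3LYP-D3(BJ)/def2-TZVP: within that allowance; taken as it is, the barrier at B3LYP-D3(BJ)/def2-SVP misses that at B3LYP-D3(BJ)/def2-TZVP by 1.1 kcal/mol; this step is itself among the 52 steps counted.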